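A forecaster working blind could see no number of the calculation, only the structures and the bonds that change. The step carries two hydrogens from one molecule to another. Partner A is `C[CH:4](C)[CH:5](C)N`, which bears H4, C4, C5 and H5, and partner B is `[CH2:7]=[O:9]`, which bears C7 and O9. In partner A, C5 carries the amino group and one methyl group, and C4 carries two methyl groups. Partner B has a double bond between C7 and O9. H4 leaves C4 and forms C7-H4, while H5 leaves C5 and forms O9-H5. C5-C4 rises to a double bond, and C7-O9 drops to a single bond. The reacting atoms O9, C7, H4, C4, C5 and H5 form a ring of six atoms at the transition state.

The forecaster reasoned that neither a catalyst nor a charge separation would help the step. It reasoned that two strong carbon-hydrogen bonds would break and that the forming bonds would repay too little of this cost at the transition state. It expected H4 to move as a hydride from the tertiary carbon C4 to the carbonyl carbon C7. The forecaster expected this hydride-like motion to lead. It reasoned that positive character would build on C4 and pass through C5. The forecaster thought that the nitrogen lone pair would stabilise that character and make H5 acidic enough to move to O9, a mistaken premise, since in partner A that lone pair is not conjugated with C4 and makes H5 more hydride-like, not more acidic. It thought that the amino group and the methyl groups would ease the step. The forecaster concluded that the cost of the two broken bonds would still keep the climb steep. For the geometry, it expected the two bonds to H4 to stand close to the midpoint of their change. It expected H4-C4 to be stretched somewhat more than C7-H4 would be short. The forecaster reasoned that the bond exchange looked endothermic and would push the saddle point toward the middle of the path. It concluded that the transition state would be central.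

The first quantity to settle is the height of the climb. For the energies that come next, energies are given in electronic energy at ωB97M-V/def2-TZVP//B3LYP-D3(BJ)/def2-SVP in the gas phase, unless something else is named, and a barrier is counted from the complex of the two partners. The calculation finds a barrier in electronic energy above the complex of the two partners at ωB97M-V/def2-TZVP//B3LYP-D3(BJ)/def2-SVP in the gas phase that comes to 50.0 kcal/mol. The blind forecast of 48.0 kcal/mol for the barrier in electronic energy above the complex of the two partners at ωB97M-V/def2-TZVP//B3LYP-D3(BJ)/def2-SVP in the gas phase lies 2.0 kcal/mol under the calculated value and counts as a hit. The step as a whole comes with a reaction energy in electronic energy between the minima at the two ends of the path at ωB97M-V/def2-TZVP//B3LYP-D3(BJ)/def2-SVP in the gas phase that comes to -1.1 kcal/mol. The path has a single stage, and its saddle point has a single imaginary frequency of 1525i cm-1.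

The geometry begins with the hydrogen H4. The optimised structures have C7-H4 measuring 1.11 Å at the product end of the path and C7-H4 measuring 1.30 Å at the transition state. The forecast of 1.38 Å for C7-H4 is 0.08 Å longer than the calculated value and counts as a hit. On the other side of the same hydrogen, the path starts from H4-C4 measuring 1.11 Å at the reactant end of the path and passes through H4-C4 measuring 1.42 Å at the transition state. The forecast of 1.40 Å for H4-C4 is 0.02 Å shorter than the calculated value and counts as a hit. The other hydrogen, H5, has the end points H5-C5 measuring 1.12 Å at the reactant end of the path and O9-H5 measuring 0.97 Å at the product end of the path. The computed saddle point places it with H5-C5 measuring 1.29 Å at the transition state and O9-H5 measuring 1.29 Å. H4-C4 at the transition state, 1.42 Å, is longer than H5-C5, 1.29 Å.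

The electronic side of the step comes next. For these figures, by bond order is meant the Wiberg bond order in the IAO basis, by charge the IAO charge, at B3LYP-D3(BJ)/def2-SVP. The bond order of C7-H4 at the transition state, 0.54, is larger than that of O9-H5, 0.39. The bond order of H5-C5 at the transition state, 0.50, is larger than that of H4-C4, 0.40. The heavy-atom skeleton of the ring shows a C5-C4 bond order of 1.21 at the transition state and a C7-O9 bond order of 1.32. On the orbital side, the gap from the HOMO of partner A to the LUMO of partner B at B3LYP-D3(BJ)/def2-SVP, 5.1 eV, is smaller than the gap from the HOMO of partner B to the LUMO of partner A at B3LYP-D3(BJ)/def2-SVP, 8.6 eV. As for charge between the partners, partner A has given up 0.34 e of charge at the transition state. The carbon of partner B has 0.15 e on C7 at the reactant end of the path and -0.07 e on C7 at the transition state. Its oxygen has -0.34 e on O9 at the reactant end of the path and -0.47 e on O9 at the transition state.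

The remaining question is how far the bonds have come. Along the path C7-H4 and O9-H5 change together, and along the path H4-C4 and H5-C5 change together. C7-H4 has made 56% of its change in bond order at the transition state, and H4-C4 has made 57% of its change in bond order. O9-H5 has made 47% of its change in bond order, and H5-C5 has made 47% of its change in bond order. The step has a synchronicity of 0.94 at the transition state. On average the four forming and breaking bonds stand at 52% of their change in bond order at the transition state. On the look of the saddle point, the blind forecast that the transition state would be central holds: the transition state is central.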